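I start with what is drawn. The diene `CO/[CH:5]=[CH:3]/[CH:8]=[CH:6]/C` carries a methoxy group on C5 and a methyl group on C6. The aldehyde `FC(F)(F)[CH:4]=[O:2]` carries a trifluoromethyl group on C4, and O2 is its carbonyl oxygen. The product is `CO[C@@H:5]1[CH:3]=[CH:8][C@H:6](C)[C@@H:4](C(F)(F)F)[O:2]1`, a six-membered ring with one oxygen in it.

Which bonds must change? C6-C4 forms. C5-O2 forms. C8-C3 rises to a double bond. C6-C8 drops to a single bond, and C3-C5 drops to a single bond as well. C4-O2 drops to a single bond. The reacting atoms form a ring of six atoms at the transition state, and the arrangement is exo.

Now the estimate from the structures alone. The forecaster reasoned that the methoxy group pushes electron density toward the remote end of the diene. It reasoned that the trifluoromethyl group makes the carbonyl carbon electrophilic. The forecaster judged this pairing to be matched in polarity, so the barrier should lie below that of an unactivated carbonyl cycloaddition. For the reaction energy, the forecaster argued that giving up a carbonyl double bond would pay less than the all-carbon case. It thought that the trifluoromethyl group would offset this by destabilising the aldehyde, and it expected a clearly exothermic step.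

I need a convention before any energy: energies are given in electronic energy at ωB97M-V/def2-TZVP//B3LYP-D3(BJ)/def2-SVP in the gas phase, unless something else is named, and a barrier is counted from the separated molecules. With that fixed, the calculation gives a barrier of 11.9 kcal/mol in electronic energy above the separated molecules at ωB97M-V/def2-TZVP//B3LYP-D3(BJ)/def2-SVP in the gas phase. On the height, the blind forecast of 15.0 kcal/mol for the barrier in electronic energy above the separated molecules at ωB97M-V/def2-TZVP//B3LYP-D3(BJ)/def2-SVP in the gas phase came out 3.1 kcal/mol too high. The other side of the step comes with a reaction energy in electronic energy between the separate, relaxed molecules of the two sides at ωB97M-V/def2-TZVP//B3LYP-D3(BJ)/def2-SVP in the gas phase that comes to -38.5 kcal/mol. The blind forecast of -23.0 kcal/mol for the reaction energy in electronic energy between the separate, relaxed molecules of the two sides at ωB97M-V/def2-TZVP//B3LYP-D3(BJ)/def2-SVP in the gas phase came out 15.5 kcal/mol too high.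

Next question: from where do I count? The two partners can meet in a complex, and from that zero I find a barrier of 11.6 kcal/mol in electronic energy above the complex of the two partners at ωB97M-V/def2-TZVP//B3LYP-D3(BJ)/def2-SVP in the gas phase. At the level of the geometry itself, counted from the complex of the two partners the barrier in electronic energy at B3LYP-D3(BJ)/def2-SVP in the gas phase is 3.7 kcal/mol higher than counted from the separated molecules. One caution: in a basis of this size each partner borrows the other's basis functions once the two are close, which lowers the complex and the transition state by a few kcal/mol against the separated molecules (basis-set superposition).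

Then the level of theory, on the same structures. Side by side, keeping the structures of the saddle point and of the minima on both sides as B3LYP-D3(BJ)/def2-SVP gave them, the barrier in electronic energy above the separated molecules in the gas phase is 5.1 kcal/mol at B3LYP-D3(BJ)/def2-SVP, 4.8 kcal/mol at B3LYP-D3(BJ)/6-31G(d), 8.2 kcal/mol at M06-2X/6-31G(d), 8.4 kcal/mol at PBE0-D3(BJ)/def2-TZVP and 11.9 kcal/mol at ωB97M-V/def2-TZVP. I take the shifts against the geometry's own level one at a time. To begin, going from B3LYP-D3(BJ)/def2-SVP to B3LYP-D3(BJ)/6-31G(d)//B3LYP-D3(BJ)/def2-SVP, in electronic energy in the gas phase, moves the barrier, counted from the separated molecules, by 0.3 kcal/mol, which counts as about the same. Next, going from B3LYP-D3(BJ)/def2-SVP to M06-2X/6-31G(d)//B3LYP-D3(BJ)/def2-SVP, in electronic energy in the gas phase, raises the barrier, counted from the separated molecules, by 3.1 kcal/mol. Finally, going from B3LYP-D3(BJ)/def2-SVP to PBE0-D3(BJ)/def2-TZVP//B3LYP-D3(BJ)/def2-SVP, in electronic energy in the gas phase, raises the barrier, counted from the separated molecules, by 3.3 kcal/mol.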